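`C[S@:8](=[O:6])[CH2:1]/[CH:2]=[CH:7]/Cc1ccccc1`

Reading the drawing: sulfur S8 carries a methyl group and the oxygen O6, and its third partner is the methylene carbon C1. C1 sits on C2, one end of a trans double bond to C7, and C7 bears a benzyl group. S8 is drawn as a stereocentre in the reactant. The reaction: `C[S@:8](=[O:6])[CH2:1]/[CH:2]=[CH:7]/Cc1ccccc1>>C[S:8][O:6][C@H:7](Cc1ccccc1)[CH:2]=[CH2:1]`. As drawn, from left to right, this step is a [2,3]-sigmatropic rearrangement of an allylic sulfoxide or selenoxide (the Mislow-Evans type). Bond by bond, the C7-O6 bond forms, joining the oxygen to the alkene carbon that bears the benzyl group. The C1-S8 bond breaks, and sulfur loses its link to the methylene carbon. C2-C1 rises to a double bond. C7-C2 drops to a single bond, and S8-O6 drops to a single bond. The product is a sulfenate ester, with S8 holding the methyl group and O6, and C7 a stereocentre bearing hydrogen, O6, the benzyl group and a vinyl group whose methylene end is C1. At the saddle point the reacting atoms form a ring of five atoms. The level is B3LYP-D3(BJ)/def2-SVP throughout, and the kind of energy is electronic; as its zero a barrier has the reactant at its lowest located minimum; no structure was relaxed in a solvent model: each such model acts on the gas-phase geometries as they are. For this step a barrier of 11.0 kcal/mol in the gas phase stands beside one of 14.5 kcal/mol in a conductor-like polarizable continuum model of acetonitrile, and the shift is +3.5 kcal/mol. Across the 157 steps counted in this class, this change of medium moves the barrier by +2.8 kcal/mol in the median; +1.9 kcal/mol to +3.4 kcal/mol covers eight of ten steps; this step is one of the counted; it lies above that span. Should a further step of the class come up, add 2.8 kcal/mol to its barrier in the gas phase to estimate the one in the conductor-like model of acetonitrile; the margin on that is 0.9 kcal/mol, the farthest that the span runs from its median; such a margin leaves the continuum model's own error aside. This step's barrier by the rule is 11.0 kcal/mol plus 2.8 kcal/mol, which is 13.8 kcal/mol; the barrier computed in the conductor-like model of acetonitrile is 14.5 kcal/mol; the gap, 0.7 kcal/mol, lies inside the margin; the barrier in the gas phase, left as it is, lies 3.5 kcal/mol from the value computed in the conductor-like model of acetonitrile; a step past the span's end nearer the median may still be inside the margin, which goes by the longer side. This step's gas-phase barrier is better taken from ωB97M-V/def2-TZVP, which on the same geometries gives 23.3 kcal/mol.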